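What did the forecaster have in front of it? It had the drawn molecules, the list of bonds that change, and the question; it had no number from any calculation. The reaction as drawn is `c1coc(/[CH:1]=[CH:9]/[CH:6]=[CH2:7])c1.N#C/[CH:5]=[CH:4]/Cl>>N#C[C@H:5]1[C@H:1](c2ccco2)[CH:9]=[CH:6][CH2:7][C@@H:4]1Cl`. To name the molecules: partner A is `[CH2:7]=[CH:6]/[CH:9]=[CH:1]/c1ccco1`, which bears C1, C6, C7 and C9, and partner B is `N#C/[CH:5]=[CH:4]/Cl`, which bears C4 and C5. In partner A, C1 carries the furyl ring and C7 is a methylene end. In partner B, C5 carries the cyano group and C4 carries the chlorine atom. The bonds C7-C4 and C1-C5 form, and the product holds a new six-membered ring.

The forecaster reasoned that the furyl group feeds electrons into the diene and that the cyano group draws them out of the alkene. It reasoned that such a pairing should bring the barrier below that of an unsubstituted pair. The forecaster judged C1 to be the most nucleophilic end of the diene, though that is probably C7, and mistook C5 for the most electrophilic carbon of the alkene, which is in fact C4, the one farther from the cyano group. It expected the chlorine on C4 to play a weaker part. On the forecaster's premises, the bond C1-C5 should be the shorter of the two at the saddle point, and C7-C4 was expected to be the longer one. The forecaster argued that both new bonds would still be long and the diene only partly disturbed, so that the transition state should come early.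

What has to be known first is the geometry of the saddle point, where the reacting atoms form a ring of six atoms in the exo arrangement. The optimised structure has C7-C4 measuring 2.03 Å at the transition state. On this bond, the forecast of 2.50 Å for C7-C4 was 0.47 Å too long. What of the other contact? The same structure shows C1-C5 measuring 2.61 Å. The forecast of 2.20 Å for C1-C5 was 0.41 Å too short.

Lengths alone do not tell how much bonding is present, and a second yardstick is needed. A word on definitions: charges are IAO charges and bond orders are Wiberg bond orders in the IAO basis, at B3LYP-D3(BJ)/def2-SVP. By that yardstick, C7-C4 has covered 48% of the way to its product bond order at the transition state, and C1-C5 has covered 20% of the way to its product bond order. Which way does charge move between the two molecules? In the calculation partner A has given up 0.20 e of charge at the transition state. How far along is the saddle point as a whole? Here on average the two forming bonds stand at 34% of their change in bond order at the transition state. As to its place on the path, the blind forecast that the transition state would be early holds: the transition state is early.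

The remaining question is how high the saddle point stands. The convention comes before the value: barriers are counted from the separated molecules; unless something else is named they are given in electronic energy, in the gas phase, at ωB97X-D/def2-SVP//B3LYP-D3(BJ)/def2-SVP. What does bending the molecules into shape cost? The analysis finds an electronic distortion energy of partner A of 17.3 kcal/mol at B3LYP-D3(BJ)/def2-SVP in the gas phase. For the other molecule it finds an electronic distortion energy of partner B of 13.3 kcal/mol at B3LYP-D3(BJ)/def2-SVP in the gas phase. Against these stands an electronic interaction energy of -19.8 kcal/mol between the two distorted partners at the transition state at B3LYP-D3(BJ)/def2-SVP in the gas phase. With the geometry's own functional the climb comes out as a 10.7 kcal/mol barrier in electronic energy above the separated molecules at B3LYP-D3(BJ)/def2-SVP in the gas phase. The single-point energy on that geometry yields a 15.2 kcal/mol barrier in electronic energy above the separated molecules at ωB97X-D/def2-SVP//B3LYP-D3(BJ)/def2-SVP in the gas phase. Concerning that height, the blind forecast of 18.0 kcal/mol for the barrier in electronic energy above the separated molecules at ωB97X-D/def2-SVP//B3LYP-D3(BJ)/def2-SVP in the gas phase was 2.8 kcal/mol too high.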